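`CCOC(=O)[C:10]1=[CH:3][CH2:8][S:6](=O)(=O)[CH2:7][CH:1]=[C:5]1C`

The bonds to reckon with are C8-S6 and C7-S6, the two carbon-sulfur bonds of this reaction: `CCOC(=O)[C:10]1=[CH:3][CH2:8][S:6](=O)(=O)[CH2:7][CH:1]=[C:5]1C>>CCOC(=O)/[C:10]([CH:3]=[CH2:8])=[C:5](\C)[CH:1]=[CH2:7].O=[S:6]=O`.

The step drawn here, read from left to right, is a cheletropic loss of sulfur dioxide from a 2,7-dihydrothiepine 1,1-dioxide to a hexa-1,3,5-triene whose middle double bond is cis along the chain. In the triene that forms, the chain runs cis through the middle double bond, so the two other groups on that bond, one of them a methyl group, stand cis to each other; whether the bond is labelled E or Z depends only on the priority ranks of its groups.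

What does the reactant hold? Its seven-membered ring contains six carbon atoms and one sulfur atom. S6 carries two oxygen atoms and stands between two methylene carbons, C8 and C7. C8 is joined to C3 and C7 to C1, and each of these two ring carbons bears one hydrogen. C3 is doubly bonded to C10, and C1 is doubly bonded to C5. C10 and C5 are joined to each other by a single bond. C10 carries the ethyl ester group, and C5 carries the methyl group.

Which bonds change as drawn? C8-S6 and C7-S6 break in the same step, and S6 departs with its two oxygen atoms as sulfur dioxide. The ring opens at S6. C3-C10 drops to a single bond, and C5-C1 drops to a single bond. C8-C3 rises to a double bond, as do C1-C7 and C10-C5.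

What is new in the triene? C8 and C7 are now terminal methylene carbons, each at the end of a vinyl group. C10 bears the ester group and the vinyl group through C3, while C5 bears the methyl group and the vinyl group through C1.

Both barriers are electronic energies in the gas phase, counted from the reactant at its lowest located minimum, on geometries from B3LYP-D3(BJ)/def2-SVP. From B3LYP/def2-SVP to B3LYP-D3(BJ)/def2-SVP this step's barrier goes from 21.1 kcal/mol to 22.6 kcal/mol: by +1.5 kcal/mol. The moves of 137 steps computed alike in its class have the median +1.6 kcal/mol; the middle eight tenths reach from +0.9 kcal/mol to +1.8 kcal/mol: this step lies inside that span. What carries over to a next step computed alike is the barrier at B3LYP/def2-SVP plus the class's median, with an allowance of 0.7 kcal/mol, as an estimate of the barrier at B3LYP-D3(BJ)/def2-SVP: eight of ten or more of the counted steps lay inside. If nothing is added, this step's barrier at B3LYP/def2-SVP is 1.5 kcal/mol off the one at B3LYP-D3(BJ)/def2-SVP; the sum with the median is 22.7 kcal/mol, 0.1 kcal/mol the distance left: within the allowance. This step belongs to the 137 steps counted. With the geometries unchanged, a better level, ωB97M-V/def2-TZVP, gives this step a barrier of 39.8 kcal/mol.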